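`N#C/[CH:1]=[CH:8]/[CH:5]=[CH2:9].CO/[CH:4]=[CH:6]/C#N`

The question is what the group on C1 of the diene does to the barrier of this cycloaddition, a cyano group in one member and a methyl group in the other. The dienophile, `CO/[CH:4]=[CH:6]/C#N`, carries a methoxy group on C4 and a cyano group on C6 in both members. The diene is `[CH2:9]=[CH:5]/[CH:8]=[CH:1]/C#N` in the cyano member and `[CH2:9]=[CH:5]/[CH:8]=[CH:1]/C` in the methyl member. The varied group sits on C1, an atom that gains a bond. C1-C6 forms at that end, C9-C4 forms at the other end, and a six-membered ring closes. C5-C8 rises to a double bond, and C1-C8, C5-C9 and C4-C6 drop to single bonds.

The forecaster reasoned that the dienophile would run best with an electron-rich diene. A methyl group on C1 should donate into the diene and raise its filled frontier orbital toward the empty orbital of the dienophile. A cyano group on C1 should lower that filled orbital, and the forecaster expected two electron-poor partners to overlap more weakly. The forecaster concluded that the methyl member would have the lower barrier, and it guessed how wide the gap would be.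

Barriers are counted from the separated molecules; unless something else is named they are given in electronic energy, in the gas phase, at ωB97M-V/def2-TZVP//B3LYP-D3(BJ)/def2-SVP. The members are compared by their exo transition states, and the endo ones are left out. On the ordering of the two barriers, the blind forecast that the methyl member would have the lower barrier holds: the barrier in electronic energy above the separated molecules at ωB97M-V/def2-TZVP//B3LYP-D3(BJ)/def2-SVP in the gas phase for the cyano member, 27.1 kcal/mol, is higher than that for the methyl member, 25.1 kcal/mol. In the calculation, the barrier in electronic energy above the separated molecules at ωB97M-V/def2-TZVP//B3LYP-D3(BJ)/def2-SVP in the gas phase of the cyano member lies 2.0 kcal/mol above that of the methyl member. The blind forecast of 3.0 kcal/mol for the gap by which the methyl member would lie below the other, both barriers taken in electronic energy above the separated molecules at ωB97M-V/def2-TZVP//B3LYP-D3(BJ)/def2-SVP in the gas phase, came out 1.0 kcal/mol too large, which counts as a hit.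

Now the transition state of each member. The varied group stands on C1. The next bond to ask about is C1-C6, and then C9-C4. In the optimised structures, C1-C6 at the transition state of the cyano member, 2.36 Å, is longer than C9-C4, 2.02 Å, and C1-C6 at the transition state of the methyl member, 2.37 Å, is longer than C9-C4, 2.05 Å. Bond orders are Wiberg bond orders in the IAO basis, at B3LYP-D3(BJ)/def2-SVP. For the progress of each bond, the two members are about the same in the C1-C6 distance, the share of its change in bond order that C9-C4 has made and the share of its change in bond order that C1-C6 has made, all at the transition state. Of the two new bonds, C9-C4 is further along than C1-C6 at the transition state of the methyl member. For the position of the saddle point on the path, the transition state is central in both members.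

The step ends in the ring product, `CO[C@H]1CC=C[C@@H](C#N)[C@@H]1C#N` for the cyano member and `CO[C@@H]1CC=C[C@H](C)[C@H]1C#N` for the methyl member. Between the two ends of the step, the reaction energy in electronic energy between the separate, relaxed molecules of the two sides at ωB97M-V/def2-TZVP//B3LYP-D3(BJ)/def2-SVP in the gas phase for the methyl member, -39.9 kcal/mol, is lower than that for the cyano member, -34.9 kcal/mol. With the method that produced the geometries, the barrier in electronic energy above the separated molecules at B3LYP-D3(BJ)/def2-SVP in the gas phase for the methyl member, 19.3 kcal/mol, is lower than that for the cyano member, 21.3 kcal/mol.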